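Take the reaction as drawn, and look at what sits on the reacting carbon: `CCC(=O)C[C@@:6]1([O:2]C)[N:8]=[N:5]1>>CCC(=O)C[C:6][O:2]C.[N:8]#[N:5]`. The step drawn here, read from left to right, is a loss of dinitrogen from a diazirine to a carbene. What do you find at C6? It carries a methoxy group through O2, and a methylene carbon that joins it to a ketone, whose carbonyl carbon bears an ethyl group on its other side. And the ring? The left-hand molecule holds a three-membered ring of one carbon and two nitrogens, with a double bond drawn between the nitrogens. Which bonds are gone on the right? C6-N8 breaks and C6-N5 breaks. And what is new? No pair of atoms gets a bond it lacked on the left. N8 and N5 stand on the right as dinitrogen, a separate molecule with a triple bond drawn between them. The other product is the carbene: C6 has two neighbours, O2 and the methylene carbon, and as drawn it carries neither a hydrogen nor a charge. A reaction energy is the difference between the separate, relaxed molecules of the two sides; one set of geometries, optimised at B3LYP-D3(BJ)/def2-SVP, serves both levels; all energies are electronic energies in the gas phase. The reaction energy of this step is 2.8 kcal/mol at B3LYP-D3(BJ)/def2-SVP, -2.6 kcal/mol at ωB97M-V/def2-TZVP; the shift is -5.4 kcal/mol; so the reaction energy changes sign with the level. In this class, with 107 steps counted, the median shift is -6.2 kcal/mol and eight of ten fall between -6.8 kcal/mol and -5.3 kcal/mol; this step, one of those counted, lies inside that span. With a further step of this class in hand, its reaction energy at B3LYP-D3(BJ)/def2-SVP less 6.2 kcal/mol stands for the one at ωB97M-V/def2-TZVP, allowing 0.9 kcal/mol, that span's farthest reach from its median; the margin is on the shift between the two levels alone, not on how accurate either level is. Worked on this step, 2.8 kcal/mol less 6.2 kcal/mol makes -3.4 kcal/mol, against -2.6 kcal/mol at ωB97M-V/def2-TZVP; the difference, 0.8 kcal/mol, is inside the margin.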